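`c1cc(cc(C(F)(F)F)c1)C(=O)Nc1cc[c:5]([c:2]([cH:3]1)-[c:6]1[cH:10]cnc2[n:9]1[n:4]cc2-c1ccc(N2CCN(C)CC2)nc1)[F:1]`

The groups to look at first are the ones flanking the bond C6-C2, which joins a fluorine-bearing benzene ring to a fused core of a five-membered and a six-membered ring, in this molecule: `c1cc(cc(C(F)(F)F)c1)C(=O)Nc1cc[c:5]([c:2]([cH:3]1)-[c:6]1[cH:10]cnc2[n:9]1[n:4]cc2-c1ccc(N2CCN(C)CC2)nc1)[F:1]` Around C6-C2, C5 bears a fluorine, C3 bears a hydrogen, N9 belongs to a fused ring and C10 bears a hydrogen. The rest of the molecule hangs further out: the benzene ring carries an amide leading to a trifluoromethyl-bearing benzene ring, and the core carries a pyridine with a methylpiperazine. The step is a rotation around the bond that joins two aromatic rings, through the plane. Going through the plane brings N9 past C3 and C10 past C5. A neural network potential named OrbMol v2 provided both energies and geometries.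

The forecaster had only the drawing and took the two sides of the bond to be quite different. On the N9 side, H3 met no hydrogen, only the lone pair of N4 lying in the ring plane, and that contact was judged mildly attractive, helped by the polarised ring hydrogen. On the other side F1 faced H10, and this was read as the one real crowding, though fluorine is small and the contact carries some electrostatic compensation. Conjugation between the electron-poor bicycle and the phenyl ring was expected to pay back part of that strain in the flat form. The amide and the remote piperazine-bearing pyridine were set aside as too far away to matter beyond small electronic effects. The forecaster therefore settled on a twisted minimum, less twisted than an ordinary ortho-fluoro biaryl, and a very cheap passage through the flat form, with the attractive contact and the conjugation offsetting most of the fluorine-to-hydrogen repulsion.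

Now for the calculated path, starting with the shape. At the start the twist of one ring against the other is about 45°, at the transition state 0°, at the end about 45°. The guess for the twist at the start, 37°, lay about 8° too narrow. The potential was fitted to ωB97M-V with def2-TZVPD. Next, the contacts on each side of the passage. Where N9 passes C3, the nearest approach is N4···H3 at 2.01 Å. At the transition state, where C10 meets C5, H10···F1 is down to 1.98 Å. At the transition state the dihedral angle N9-C6-C2-C5 comes to 180°. The angle N9-C6-C2 reads 122° at the saddle, against 120° at the start and 120° at the end. At the saddle point C6-C2 comes to 1.49 Å; it is 1.48 Å at the start and 1.48 Å at the end. Gas-phase electronic energy is meant, measured from the starting minimum. The calculation returns a barrier of 3.7 kcal/mol. The path started from one starting conformer. For the barrier the guess came to 1.2 kcal/mol, 2.5 kcal/mol too low. End minus start comes to 0.2 kcal/mol, and the two count as level. The passage with N9 facing C5 was not computed.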